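`C[C:8](C)=[N+:2]=[N-:6].c1ccc(C[C:9]#[CH:5])nc1`

Two bonds have to be made, C8-C5 and N6-C9, and the step as drawn is `C[C:8](C)=[N+:2]=[N-:6].c1ccc(C[C:9]#[CH:5])nc1>>C[C:8]1(C)[N:2]=[N:6][C:9](Cc2ccccn2)=[CH:5]1`. No bond between two atoms disappears outright in the drawing. C8-N2 drops to a single bond. C5-C9 goes from triple to double. C8 keeps its two methyl groups and ends up as a ring carbon with four single bonds. C9 carries the methylene link to the pyridine ring, and C5 carries the hydrogen. On the product side the new ring has five atoms: C8, N2, N6, C9 and C5.

As drawn, from left to right, this step is a 1,3-dipolar cycloaddition of a diazo compound to an alkyne.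

The saddle point and the minima on both sides were optimised at B3LYP-D3(BJ)/def2-SVP, and every other level below is a single point on those geometries. At the saddle point the reacting atoms form a ring of five atoms. How high does that saddle point lie? What does each single point make of the same structures? And how much energy separates the two sides of the step?

Here the level is B3LYP-D3(BJ)/def2-SVP in the gas phase, energies are told in electronic energy and a barrier is measured from the separated molecules, save where something else is named.

Height first. The climb to the saddle point comes out as a barrier that comes to 9.6 kcal/mol above the separated molecules, in electronic energy at B3LYP-D3(BJ)/def2-SVP in the gas phase. Now the single points, one functional after another and one basis set after another. The same structures give a barrier that comes to 11.2 kcal/mol above the separated molecules, in electronic energy at M06-2X/6-31G(d)//B3LYP-D3(BJ)/def2-SVP in the gas phase. Next on this saddle point comes a barrier that comes to 12.0 kcal/mol above the separated molecules, in electronic energy at M06-2X/6-311+G(d,p)//B3LYP-D3(BJ)/def2-SVP in the gas phase. Then there is a barrier that comes to 10.4 kcal/mol above the separated molecules, in electronic energy at PBE0-D3(BJ)/def2-TZVP//B3LYP-D3(BJ)/def2-SVP in the gas phase. The next entry in my notes is a barrier that comes to 12.9 kcal/mol above the separated molecules, in electronic energy at ωB97X-D/6-311+G(d,p)//B3LYP-D3(BJ)/def2-SVP in the gas phase. The final single point gives a barrier that comes to 14.6 kcal/mol above the separated molecules, in electronic energy at ωB97X-D/def2-TZVP//B3LYP-D3(BJ)/def2-SVP in the gas phase.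

Now the two ends of the step, the open chain pair on one side and the ring on the other. The geometry's own level has a reaction energy of -57.2 kcal/mol between the separate, relaxed molecules of the two sides, in electronic energy at B3LYP-D3(BJ)/def2-SVP in the gas phase. The first single point gives a reaction energy of -62.7 kcal/mol between the separate, relaxed molecules of the two sides, in electronic energy at M06-2X/6-31G(d)//B3LYP-D3(BJ)/def2-SVP in the gas phase. The second gives a reaction energy of -58.1 kcal/mol between the separate, relaxed molecules of the two sides, in electronic energy at M06-2X/6-311+G(d,p)//B3LYP-D3(BJ)/def2-SVP in the gas phase. The third gives a reaction energy of -62.1 kcal/mol between the separate, relaxed molecules of the two sides, in electronic energy at PBE0-D3(BJ)/def2-TZVP//B3LYP-D3(BJ)/def2-SVP in the gas phase. The fourth gives a reaction energy of -60.8 kcal/mol between the separate, relaxed molecules of the two sides, in electronic energy at ωB97X-D/6-311+G(d,p)//B3LYP-D3(BJ)/def2-SVP in the gas phase. The fifth gives a reaction energy of -58.5 kcal/mol between the separate, relaxed molecules of the two sides, in electronic energy at ωB97X-D/def2-TZVP//B3LYP-D3(BJ)/def2-SVP in the gas phase.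

Back to the saddle point, for the gap between each single point and the geometry's own level, in the same order. For the first single point, set against B3LYP-D3(BJ)/def2-SVP, M06-2X/6-31G(d)//B3LYP-D3(BJ)/def2-SVP raises the barrier, counted from the separated molecules, by 1.6 kcal/mol; both barriers are in electronic energy in the gas phase. For the second, set against B3LYP-D3(BJ)/def2-SVP, M06-2X/6-311+G(d,p)//B3LYP-D3(BJ)/def2-SVP raises the barrier, counted from the separated molecules, by 2.4 kcal/mol; both barriers are in electronic energy in the gas phase. For the third, set against B3LYP-D3(BJ)/def2-SVP, PBE0-D3(BJ)/def2-TZVP//B3LYP-D3(BJ)/def2-SVP moves the barrier, counted from the separated molecules, by 0.8 kcal/mol: the two values count as about the same; both barriers are in electronic energy in the gas phase. For the fourth, set against B3LYP-D3(BJ)/def2-SVP, ωB97X-D/6-311+G(d,p)//B3LYP-D3(BJ)/def2-SVP raises the barrier, counted from the separated molecules, by 3.3 kcal/mol; both barriers are in electronic energy in the gas phase. For the fifth, set against B3LYP-D3(BJ)/def2-SVP, ωB97X-D/def2-TZVP//B3LYP-D3(BJ)/def2-SVP raises the barrier, counted from the separated molecules, by 5.0 kcal/mol; both barriers are in electronic energy in the gas phase.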